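Exam question: what happens, bond by bond, along the path of the step below, where does its transition state lie, and how high is its barrier?

At the reactant end of the path, with every bond still as drawn, the step reads `C/[C:9](c1ccc(Cl)cc1)=[S+:2]\[O-:1].FC(F)(F)[C:7]#[CH:3]>>C[C@:9]1(c2ccc(Cl)cc2)[S:2][O:1][C:7](C(F)(F)F)=[CH:3]1`.

The step drawn here, read from left to right, is a 1,3-dipolar cycloaddition of a sulfine (a thiocarbonyl oxide) to an alkyne.

Start with the left side of the arrow. C9 carries a methyl group and a para-chlorophenyl ring and is doubly bonded to S2. S2 carries a formal positive charge and is joined to O1, which carries a formal negative charge. In the alkyne, C7 bears the trifluoromethyl group, C3 bears the hydrogen, and C3-C7 is the triple bond.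

Now the right side. The product holds a ring of five atoms. Going round it, one meets C9, S2, O1, C7 and C3. C9-C3 and O1-C7 are the two new bonds. C9-S2 drops to a single bond, and C3-C7 drops to a double bond. C9 keeps its methyl group and its ring and has C3 as a fourth neighbour. C7 keeps the trifluoromethyl group, C3 keeps its hydrogen, and neither S2 nor O1 bears a formal charge any more.

Energies are given in electronic energy at B3LYP-D3(BJ)/def2-SVP in the gas phase, unless something else is named, and a barrier is counted from the complex of the two partners. The charges are IAO charges and the bond orders are of Wiberg's kind, in the IAO basis.

The pairs to watch in the calculation are C9 with C3 and O1 with C7: at 25% of the stretch of the path in which the bonds change the electronic energy at B3LYP-D3(BJ)/def2-SVP in the gas phase is 14.2 kcal/mol above the complex of the two partners, with C9-C3 at 2.41 Å (bond order 0.16), O1-C7 at 2.22 Å (0.17).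

Where does the transition state lie? The transition state lies at 39% of the stretch of the path in which the bonds change.

How high is the barrier? The calculation gives a 16.3 kcal/mol barrier in electronic energy above the complex of the two partners at B3LYP-D3(BJ)/def2-SVP in the gas phase. Beside it stands a 22.9 kcal/mol barrier in electronic energy above the complex of the two partners at ωB97M-V/def2-TZVP//B3LYP-D3(BJ)/def2-SVP in the gas phase.

How far have the two forming bonds come at the transition state? The two forming bonds have made 30% of their change in bond order at the transition state, on average: by that measure (under 40% early, over 60% late) it is early; where it lies on the way, in per cent of the stretch, is another measure. The path runs in one stage.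

Beyond the transition state, C9 with C3 and O1 with C7 are the pairs to look at once more: at 99% of the stretch of the path in which the bonds change the electronic energy at B3LYP-D3(BJ)/def2-SVP in the gas phase is 35.9 kcal/mol below the complex of the two partners, with C9-C3 at 1.63 Å (bond order 0.94), O1-C7 at 1.40 Å (1.02).

The point at 99% of that stretch is not the path's end: its energy stands 18.8 kcal/mol above the minimum at the product end of the path. For the whole step the calculation finds a -54.7 kcal/mol reaction energy in electronic energy between the minima at the two ends of the path at B3LYP-D3(BJ)/def2-SVP in the gas phase. A basis as small as def2-SVP describes oxidised sulfur poorly. On the same geometries the more reliable ωB97M-V/def2-TZVP gives this step a reaction energy of -48.2 kcal/mol.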